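In `O=c1[cH:5][c:6](-c2ccccc2)[cH:4][cH:3]o1` the ring oxygen sits on C3 and the lactone carbonyl carbon on C5, while the phenyl group stands on C6, the neighbour of C5. C4 carries only a hydrogen. In `[CH:1]#[C:9]C` the methyl group sits on C9 and a hydrogen on C1. The step as drawn is `O=c1o[cH:3][cH:4][c:6](-c2ccccc2)[cH:5]1.C[C:9]#[CH:1]>>C[C:9]1=[CH:1][C@H:3]2OC(=O)[C@@H:5]1[C:6](c1ccccc1)=[CH:4]2`. The step drawn here, read from left to right, is a Diels-Alder reaction of a 2-pyrone with an alkyne. Two bonds form, C5-C9 and C3-C1. C6-C4 rises to a double bond, while C4-C3 and C5-C6 drop to single bonds. C9-C1 stands as a double bond in the product. The product `CC1=C[C@@H]2C=C(c3ccccc3)[C@H]1C(=O)O2` is drawn with a six-membered carbon ring bridged by the lactone.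

The forecaster reasoned that the two partners were poorly matched electronically. It thought the alkyne lacked an activating group. It reasoned that the pyrone ring would have to surrender its delocalization on the way to the transition state. The forecaster argued that bending at the two sp carbons should cost further energy. It expected these costs to raise the barrier. The forecaster reasoned that the gain from the new bonds would be offset by the lost stabilization of the pyrone ring. It concluded that the reaction should run downhill in moderated form.

One saddle point carries several barriers, all correct, and each has to be named by its kind of energy and its zero. In what follows, unless something else is named, an energy here is an electronic energy at ωB97M-V/def2-TZVP on geometries from B3LYP-D3(BJ)/def2-SVP in the gas phase, and a barrier is counted from the separated molecules. The series starts from the bare electronic energy, where the calculation finds a barrier in electronic energy above the separated molecules at ωB97M-V/def2-TZVP//B3LYP-D3(BJ)/def2-SVP in the gas phase that comes to 23.6 kcal/mol. On the height of this climb, the blind forecast of 29.0 kcal/mol for the barrier in electronic energy above the separated molecules at ωB97M-V/def2-TZVP//B3LYP-D3(BJ)/def2-SVP in the gas phase lies 5.4 kcal/mol over the calculated value.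

The next rung of the series is a barrier in electronic energy with zero-point energy above the separated molecules at ωB97M-V/def2-TZVP//B3LYP-D3(BJ)/def2-SVP in the gas phase that comes to 24.6 kcal/mol. Then comes a barrier in enthalpy above the separated molecules at ωB97M-V/def2-TZVP//B3LYP-D3(BJ)/def2-SVP in the gas phase that comes to 23.9 kcal/mol. The free energy of activation is the difference in Gibbs free energy between the saddle point and the state from which the count starts, thermal and entropy terms included. For this step the computed climb appears as a barrier in free energy (harmonic, 1 atm) above the separated molecules at ωB97M-V/def2-TZVP//B3LYP-D3(BJ)/def2-SVP in the gas phase that comes to 36.4 kcal/mol. A different treatment of the soft vibrations brings a barrier in free energy (low modes after Grimme, 1 atm) above the separated molecules at ωB97M-V/def2-TZVP//B3LYP-D3(BJ)/def2-SVP in the gas phase that comes to 36.8 kcal/mol. The other standard state brings a barrier in free energy (harmonic, 1 M) above the separated molecules at ωB97M-V/def2-TZVP//B3LYP-D3(BJ)/def2-SVP in the gas phase that comes to 34.5 kcal/mol and a barrier in free energy (low modes after Grimme, 1 M) above the separated molecules at ωB97M-V/def2-TZVP//B3LYP-D3(BJ)/def2-SVP in the gas phase that comes to 34.9 kcal/mol.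

From where is the climb counted? The minimum at the reactant end of the path is a starting point of its own. From that minimum the optimised path has a barrier in electronic energy above the complex of the two partners at ωB97M-V/def2-TZVP//B3LYP-D3(BJ)/def2-SVP in the gas phase that comes to 28.2 kcal/mol. Beside it stands a barrier in free energy (low modes after Grimme, 1 atm) above the complex of the two partners at ωB97M-V/def2-TZVP//B3LYP-D3(BJ)/def2-SVP in the gas phase that comes to 30.6 kcal/mol.

The path ends in the bridged lactone. The step has a -34.3 kcal/mol reaction energy in electronic energy between the minima at the two ends of the path at ωB97M-V/def2-TZVP//B3LYP-D3(BJ)/def2-SVP in the gas phase. It also has a -31.5 kcal/mol reaction energy in electronic energy between the minima at the two ends of the path at B3LYP-D3(BJ)/def2-SVP in the gas phase. The calculation reports a -39.0 kcal/mol reaction energy in electronic energy between the separate, relaxed molecules of the two sides at ωB97M-V/def2-TZVP//B3LYP-D3(BJ)/def2-SVP in the gas phase. The blind forecast of -28.0 kcal/mol for the reaction energy in electronic energy between the separate, relaxed molecules of the two sides at ωB97M-V/def2-TZVP//B3LYP-D3(BJ)/def2-SVP in the gas phase lies 11.0 kcal/mol over the calculated value.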